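Two bonds have to be made in `COC(=O)C[C:2]#[N+:4][S-:8].CCN(C)[C:9]#[N:7]>>CCN(C)[c:9]1[s:8][n:4][c:2](CC(=O)OC)[n:7]1`: C2-N7 and S8-C9. No atom leaves either partner. As drawn, C2 is triply bonded to N4 and C9 is triply bonded to N7, and both pairs remain bonded in the ring. On the sulfur-bearing partner, C2 carries a methylene group with the ester group on it, and N4 stands between C2 and S8, with the formal plus charge on N4 and the formal minus charge on S8. On the other partner, C9 is bonded to a nitrogen that bears a methyl and an ethyl group. The product as drawn, `CCN(C)[c:9]1[n:7][c:2](CC(=O)OC)[n:4][s:8]1`, holds a five-membered ring. Walk round it and the atoms run S8, N4, C2, N7, C9, and back to S8. The ester group stays outside that ring on its methylene group, and the amino nitrogen stays outside it on C9. A drawing gives connections and nothing beyond them. What it leaves open is the cost and the path, and each claim about them needs checking.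

As drawn, from left to right, this step is a 1,3-dipolar cycloaddition of a nitrile sulfide to a cyano group.

The setting, unless another is named: electronic energy, B3LYP-D3(BJ)/def2-SVP, the gas phase, with a barrier measured from the complex of the two partners. Bond orders are Wiberg bond orders in the IAO basis.

Take the two new contacts and check them. How far is C2 from N7 near the start, and how far is S8 from C9? 2% into the stretch of the path in which the bonds change, the electronic energy at B3LYP-D3(BJ)/def2-SVP in the gas phase stands at 9.4 kcal/mol above the complex of the two partners; C2-N7 is 2.42 Å long (bond order 0.06), S8-C9 is 3.04 Å long (0.06).

The saddle point is the next thing to pin down. Where does the transition state lie? The transition state lies at 24% of the stretch of the path in which the bonds change. Is that place early or late? Early or late is judged here by the bond orders: on average the two forming bonds have come 20% of their way at the transition state (early under 40%, late over 60%), which makes it early; the place on the way, in per cent of the stretch, is a second measure. And how high does the saddle point stand? The calculation gives a barrier of 13.2 kcal/mol above the complex of the two partners, in electronic energy at B3LYP-D3(BJ)/def2-SVP in the gas phase. And at a second level? The same climb comes out as a barrier of 14.3 kcal/mol above the complex of the two partners, in electronic energy at ωB97M-V/def2-TZVP//B3LYP-D3(BJ)/def2-SVP in the gas phase.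

Back to the atoms, then: C2, N7, S8 and C9. How long are C2-N7 and S8-C9 further along, and what are their bond orders? 51% into the stretch of the path in which the bonds change, the electronic energy at B3LYP-D3(BJ)/def2-SVP in the gas phase stands at 3.0 kcal/mol below the complex of the two partners; C2-N7 is 1.61 Å long (bond order 0.84), S8-C9 is 2.56 Å long (0.50). The path goes on beyond the point at 51% of that stretch: the energy there is still 48.1 kcal/mol above the minimum at the product end of the path. The calculation finds a reaction energy of -51.1 kcal/mol between the minima at the two ends of the path, in electronic energy at B3LYP-D3(BJ)/def2-SVP in the gas phase.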